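Read the drawing first, and ask which groups sit on the reacting atoms: `C[C:4]1=[CH:11][C@@H:7]2[O:5][C:10](=O)[C@H:8]1[C:1](C(F)(F)F)=[CH:6]2>>C[c:4]1[cH:11][cH:7][cH:6][c:1](C(F)(F)F)[cH:8]1.O=[C:10]=[O:5]`. C7 carries the ring oxygen O5, and O5 is joined to the carbonyl carbon C10, which is bonded to C8. So a bridge of two atoms, O5 and C10, spans C7 and C8. C8 has two carbon neighbours in the ring: C1, which carries the trifluoromethyl group, and C4, which carries the methyl group. C4 has a double bond to C11, and C1 has one to C6. The bonds that must break are C8-C10 and C7-O5. C10, O5 and the carbonyl oxygen leave as carbon dioxide, and the six ring carbons remain as an aromatic ring. The step drawn here, read from left to right, is a retro-Diels-Alder loss of carbon dioxide from the bicyclic adduct of a 2-pyrone and an alkyne.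

What should one make of this before any number? The forecaster reasoned that a bicycle turning into an aromatic ring and carbon dioxide had a very large driving force. With such a driving force the transition state should lie early. The forecaster concluded that both bonds would break in one motion over a single barrier, with no intermediate on a path of one stage. The forecaster judged C7-O5 to be the weaker and more polar of the two. It reasoned, mistakenly, that C7 would share positive character with the adjacent ring carbons; allylic resonance would in fact share it with the far alkene carbons, C1 and C4. It thought that the trifluoromethyl group on C1 would disfavour positive character at C8 and delay the cleavage of C8-C10. C7-O5 should therefore change before C8-C10 within that one stage. The forecaster reasoned that two sigma bonds had to be paid for before the aromatic ring gave anything back. It expected the new ring and the departing lactone group to keep that cost in check.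

Now test all of it. The level is B3LYP-D3(BJ)/def2-SVP in the gas phase and the energies are given in electronic energy, unless something else is named; a barrier is counted from the minimum at the reactant end of the path. By bond order is meant the Wiberg bond order in the IAO basis, by charge the IAO charge.

What do C8-C10 and C7-O5 look like at the first point worth checking? At 3% of the stretch of the path in which the bonds change the electronic energy at B3LYP-D3(BJ)/def2-SVP in the gas phase is 4.8 kcal/mol above the minimum at the reactant end of the path, with C8-C10 at 1.57 Å (bond order 0.87), C7-O5 at 1.59 Å (0.81).

Where is the saddle point, then? The transition state comes at 36% of the stretch of the path in which the bonds change. The blind forecast that the transition state would be early holds: the two breaking bonds have made 39% of their change in bond order at the transition state, on average: by that measure (under 40% early, over 60% late) it is early; where it lies on the way, in per cent of the stretch, is another measure.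

How high is that saddle point? The climb comes out as a barrier of 19.9 kcal/mol in electronic energy above the minimum at the reactant end of the path at ωB97M-V/def2-TZVP//B3LYP-D3(BJ)/def2-SVP in the gas phase. Beside it stands a barrier of 14.9 kcal/mol in electronic energy above the minimum at the reactant end of the path at B3LYP-D3(BJ)/def2-SVP in the gas phase. The blind forecast of 27.0 kcal/mol for the barrier in electronic energy above the minimum at the reactant end of the path at B3LYP-D3(BJ)/def2-SVP in the gas phase lies 12.1 kcal/mol over the calculated value.

Which of the two moves first, C7-O5 or C8-C10? The blind forecast that C7-O5 would change before C8-C10 along the path holds: along the path C7-O5 changes before C8-C10.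

Where does each bond reach its midpoint? C7-O5 reaches half of its change at 36% of the stretch of the path in which the bonds change, and C8-C10 reaches half of its change at 52% of that stretch.

Could an intermediate be hiding somewhere along the way? The blind forecast that the path would run in one stage holds: the path runs in one stage.

What remains of C8-C10 and C7-O5 further on? At 75% of the stretch of the path in which the bonds change the electronic energy at B3LYP-D3(BJ)/def2-SVP in the gas phase is 5.6 kcal/mol below the minimum at the reactant end of the path, with C8-C10 at 2.13 Å (bond order 0.21), C7-O5 at 2.23 Å (0.07).

Finished there? The point at 75% of that stretch is not the path's end: its energy stands 46.0 kcal/mol above the minimum at the product end of the path. The calculation gives a reaction energy of -51.6 kcal/mol in electronic energy between the minima at the two ends of the path at B3LYP-D3(BJ)/def2-SVP in the gas phase.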